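`N[CH2:6][CH2:2][CH:3](N)[N:8]=O`

C6-N8 has to be made and C2-C6 and C3-N8 have to be broken in `N[CH2:6][CH2:2][CH:3](N)[N:8]=O>>N[CH:3]=[CH2:2].N[CH2:6][N:8]=O`: what barrier does this step have, and what allowance does it leave for a next step of its class? This step is classed by the bonds that change in it: a carbon-nitrogen bond forms, a carbon-carbon bond breaks, a carbon-nitrogen bond breaks and a carbon-carbon single bond becomes a double bond; the other members are steps that start from one molecule, taken from two public data sets and computed anew, that share this pattern. The sorting looks at the changing bonds and at which of them share an atom, at nothing beyond in the molecule; the members hold up to 10 non-hydrogen atoms.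

The reactant `N[CH2:6][CH2:2][CH:3](N)[N:8]=O` is an open chain of three carbons, with a nitroso group and two amino groups on it. C6, a methylene carbon, bears one amino group and is bonded to C2, a methylene carbon with no other substituent. C3 is bonded to C2 and bears one hydrogen, the other amino group and the nitroso group, whose nitrogen is N8. C6 and N8 stand at the two ends of the reacting stretch, with C2 and C3 between them, and share no bond in the reactant. At the saddle point these four reacting atoms form a ring of four atoms. The step ends in two molecules. In `N[CH:3]=[CH2:2]`, C3-C2 rises to a double bond, with C3 bearing the amino group and C2 standing as a methylene end. In `N[CH2:6][N:8]=O`, the new bond C6-N8 leaves C6 bearing the amino group and the nitroso group.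

Counted from the minimum at the reactant end of the path: electronic energies, gas phase, geometries from B3LYP-D3(BJ)/def2-SVP throughout. At B3LYP-D3(BJ)/def2-SVP this step's barrier is 62.6 kcal/mol, at ωB97M-V/def2-TZVP 71.2 kcal/mol: a move by +8.6 kcal/mol. Its class, 419 steps computed alike, has a median of +3.8 kcal/mol for that change, with eight of ten from +0.7 kcal/mol to +7.7 kcal/mol: this step lies over the upper end of that span. The class moves by +3.8 kcal/mol in the median, by less than its allowance; on a single step the median may help or not; for a next step computed alike expect the barrier at ωB97M-V/def2-TZVP within 3.9 kcal/mol of its barrier at B3LYP-D3(BJ)/def2-SVP plus the class's median: of the steps counted, eight of ten or more bear that out. Taken as it is, this step's barrier at B3LYP-D3(BJ)/def2-SVP misses the one at ωB97M-V/def2-TZVP by 8.6 kcal/mol; the class's median added gives a sum of 66.4 kcal/mol, 4.8 kcal/mol away: outside the allowance. This step is itself among the 419 steps counted.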